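`CC(C)C/[CH:8]=[CH:2]\[CH2:7][SiH3:1]`

Si1-C8 is the bond that forms and Si1-C7 is the bond that breaks in this reaction: `CC(C)C/[CH:8]=[CH:2]\[CH2:7][SiH3:1]>>CC(C)C[C@H:8]([CH:2]=[CH2:7])[SiH3:1]`. The step drawn here, read from left to right, is a 1,3-silyl shift of an allylsilane.

What do you have on the left? Read the chain from the silicon end. Si1 carries three hydrogens and one carbon, C7. C7 is a methylene carbon bonded to Si1 and to C2. C2 bears one hydrogen and is doubly bonded to C8, and C8 bears one hydrogen and an isobutyl group. That double bond is drawn cis, with the isobutyl group and C7 on the same side of it.

Which atoms react? You need Si1 and the three carbons C7, C2 and C8. The isobutyl group on C8 is the one substituent at these carbons beyond hydrogen, silicon and the chain itself. What do the carbon-carbon bonds do while silicon changes partners? C7-C2 rises to a double bond, and C2-C8 drops to a single bond. Si1 keeps its three hydrogens throughout.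

What is new on the right? C8 now bears four different groups: a hydrogen, the isobutyl group, the silyl group and a vinyl group made of C2 and C7, with C7 as its methylene end. C8 is therefore a stereocentre, drawn as one configuration, and the reactant has no stereocentre. Both molecules hold seven carbons and one silicon, and neither holds a ring.

Barriers from the reactant at its lowest located minimum, in electronic energy, in the gas phase, on geometries optimised at B3LYP-D3(BJ)/def2-SVP. This step's barrier is 48.0 kcal/mol at M06-2X/def2-TZVP and 49.6 kcal/mol at ωB97M-V/def2-TZVP: it moves by +1.6 kcal/mol. Eight of ten of the 138 steps of its class computed alike show a move between +1.1 kcal/mol and +2.0 kcal/mol, with a median of +1.5 kcal/mol: this step lies inside that span. For a next step of this class computed alike: add the class's median to the barrier at M06-2X/def2-TZVP and allow for 0.5 kcal/mol: in eight of ten or more of these steps the sum lay that near the barrier at ωB97M-V/def2-TZVP. For this step too the sum came within the allowance: 49.5 kcal/mol, 0.1 kcal/mol from its barrier at ωB97M-V/def2-TZVP; taken as it is, the barrier at M06-2X/def2-TZVP misses that at ωB97M-V/def2-TZVP by 1.6 kcal/mol; this step is itself among the 138 steps counted.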